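Where on its path does the saddle point of this step lie, and where does that put it among the steps of its class?

Let us go slowly, and begin with what sits on and next to the reacting atoms in the drawing: `FC(F)[C:7]1=[CH:5][CH2:4]C[CH2:6]1>>FC(F)[C:7]1=[CH:6]C[CH:4]=[CH:5]1.[H][H]`. On the left stands one molecule, a ring of five carbon atoms with one double bond, drawn between C7 and C5. C7 carries a difluoromethyl group, the only substituent on the ring, and the carbon of that group bears two fluorines and one hydrogen. C5, the other end of the double bond, carries one hydrogen. C4 and C6 are ring methylene carbons: each bears two hydrogens, and we name one of each pair after its carbon, H4 on C4 and H6 on C6. C6 is bonded directly to C7, so the difluoromethyl group stands on a neighbour of C6. C4 is bonded to C5, which carries only its hydrogen. One further methylene carbon, without a label, links C4 to C6 and keeps both of its hydrogens on the right-hand side.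

The step drawn here, read from left to right, is a loss of dihydrogen from a five-membered ring (a 1,4-elimination across the ring).

Now read across the arrow. On the right stand two molecules. One is the same ring of five carbons, now with two double bonds, one between C4 and C5 and one between C7 and C6, and the difluoromethyl group is still on C7. The other is dihydrogen, made of H4 and H6.

Take the changes bond by bond. H4-C4 breaks, and C6-H6 breaks. H4-H6 forms, a new bond between hydrogens that came from two different ring carbons. In the ring, C4-C5 rises to a double bond, C7-C6 rises to a double bond, and C5-C7 drops to a single bond. That makes two bonds to hydrogen broken, one bond formed, and three ring bonds with a new order, and no bond of the ring breaks. All six changes are drawn in the same step. The three bonds H4-H6, H4-C4 and C6-H6 are the ones to watch along the path from one end to the other.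

At B3LYP-D3(BJ)/def2-SVP in the gas phase: electronic energies, counted from the minimum at the reactant end of the path; a bond's progress is the share made of its change in Wiberg bond order between the path's two ends.

This step's barrier is 62.4 kcal/mol and its reaction energy +32.1 kcal/mol.

At the saddle point H4-H6 measures 0.98 Å (bond order 0.50), H4-C4 measures 1.59 Å (bond order 0.38) and C6-H6 measures 1.57 Å (bond order 0.39).

At the saddle point the three forming and breaking bonds have come 56% of their way on the mean; its class, 128 steps computed alike, has a median of 47%, with eight of ten from 45% to 55%: this step lies at the upper edge of that span, within a point of its end.

Of these steps the half with a reaction energy of +10.1 kcal/mol or under has its saddle points at a median of 45%, the other half at 48%: in this class the bonds have come less far at the saddle points of the less uphill steps; this step is of the more uphill half.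

Beside two other classes computed alike, from the most downhill on, each with its median reaction energy and the median of how far the bonds have come at its saddle points: 273 steps of the kind a 1,3-dipolar cycloaddition of a nitrile imine to an alkene: -56.0 kcal/mol, 23%; 66 steps of the kind a transfer of two hydrogens from formic acid to a carbonyl group, drawn as one step: -17.7 kcal/mol, 42%; this step's own class, 128 steps: +10.1 kcal/mol, 47%.

Eight of ten or more of the steps of this step's class keep within 8 points of its median; allow for as much on a next step of the class; less far the less uphill that next step is.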